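`O=[C:11]1[O:4][C@@H:7]2[CH:8]=[CH:1][C@@:6]1(C(F)(F)F)[C:5](C(F)(F)F)=[CH:3]2`

Looking at the drawing of the starting material, I notice the two trifluoromethyl groups: one sits on the bridgehead carbon C6, and the other on its neighbour C5, a ring alkene carbon. The other bridgehead, C7, carries a hydrogen and the ring oxygen O4. The whole step as drawn is `O=[C:11]1[O:4][C@@H:7]2[CH:8]=[CH:1][C@@:6]1(C(F)(F)F)[C:5](C(F)(F)F)=[CH:3]2>>O=[C:11]=[O:4].FC(F)(F)[c:6]1[cH:1][cH:8][cH:7][cH:3][c:5]1C(F)(F)F`.

As drawn, from left to right, this step is a retro-Diels-Alder loss of carbon dioxide from the bicyclic adduct of a 2-pyrone and an alkyne.

Now I take the reactant apart by eye. It has two bridgehead carbons, C6 and C7, joined by three bridges of two atoms each. One bridge is the lactone: C11 is the carbonyl carbon, bonded to C6, and O4 is the ring oxygen, bonded to C7. The second bridge is the alkene C1-C8, with a hydrogen on each carbon. The third is the alkene C5-C3, where C5 bears its trifluoromethyl group and C3 a hydrogen. Each of the three rings that can be traced through this bicycle has six members.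

Two bonds break: C6-C11 on the carbon side of the lactone and C7-O4 on the oxygen side. No bond forms between atoms that were apart in the reactant. The two breaking bonds start from quite different carbons. C6 has no hydrogen and four carbon neighbours: C1, C5, C11 and the carbon of its trifluoromethyl group. C7 has a hydrogen, C8, C3 and O4. The trifluoromethyl group on C6 stands directly on a breaking bond, and the one on C5 stands next door to it. The two neighbours of C7, namely C8 and C3, each carry a hydrogen.

With C6-C11 and C7-O4 broken, the lactone bridge leaves as carbon dioxide, `O=[C:11]=[O:4]`, and O4-C11 rises to a double bond. The carbonyl oxygen stays on C11. The six carbons C6, C1, C8, C7, C3 and C5 remain as the ring of the product `FC(F)(F)[c:6]1[cH:1][cH:8][cH:7][cH:3][c:5]1C(F)(F)F`, a benzene ring with its two trifluoromethyl groups on the neighbouring carbons C6 and C5. The bonds C6-C1, C6-C5, C8-C7 and C7-C3, drawn single in the reactant, gain double-bond character, and the drawn double bonds C1-C8 and C5-C3 become bonds of the benzene ring.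

How far have the two breaking bonds come at the saddle point, and where does this step stand among its like?

A bond's progress is the share made of its change in Wiberg bond order from end to end of the path; the energies, electronic, in the gas phase, at B3LYP-D3(BJ)/def2-SVP, count from the minimum at the reactant end of the path. 14.9 kcal/mol is the barrier, -55.6 kcal/mol the reaction energy. The saddle point has C6-C11 at 1.83 Å (bond order 0.58) and C7-O4 at 1.88 Å (bond order 0.47). There the two breaking bonds have come 41% of their way on the mean; in its class, 372 steps computed alike, the median is 39% and eight of ten lie between 36% and 41%: this step lies at the upper edge of that span, within a point of its end. Of these steps the half with a reaction energy of -53.4 kcal/mol or under has its saddle points at a median of 39%, the other half at 39%: within a point of each other: in this class the two halves do not part; this step is of the more downhill half. Three classes, computed alike and ordered by their median reaction energies, each with that median and, behind it, the median of how far the bonds have come at its saddle points: this step's own class, 372 steps: -53.4 kcal/mol, 39%; 61 steps of the kind a 1,3-dipolar cycloaddition of a diazo compound to a nitrile: -9.4 kcal/mol, 33%; 78 steps of the kind a selenoxide syn elimination: -6.5 kcal/mol, 46%. Over the steps of this step's class the bond in C6-C11's place is the further along at the saddle point in 0 of every 100, the one in C7-O4's place in 83; in 17 the two are level or no call can be made; for this step no call can be made. In this step's class the bonds have come within 3 points of the class's median in eight of ten or more of the steps: so much to allow for on a next step of the class.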